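`c1ccc(C(c2ccccc2)[S@H+:1][SiH2-:5])cc1`

In the reactant, S1 carries three groups: a diphenylmethyl group, the hydrogen H1 and the silicon atom Si5, which bears two further hydrogens. S1 has a formal positive charge and Si5 a formal negative charge. The reaction as drawn is `c1ccc(C(c2ccccc2)[S@H+:1][SiH2-:5])cc1>>c1ccc(C(c2ccccc2)[S:1][SiH3:5])cc1`. Si5-H1 forms and S1-H1 breaks, and the product has no formal charges. S1 and Si5 stay joined on both sides of the arrow, and the diphenylmethyl group stays on S1. The step drawn here, read from left to right, is a shift of a hydrogen from sulfur to silicon in the Lewis adduct of a silylene with a single thiol molecule, the second half of the insertion into the S-H bond, computed in the gas phase.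

How high is the saddle point between these two structures? How does that height change with the kind of energy quoted, and with the method applied to the same geometries? What does the medium do to it, and where does the path end?

The level is ωB97M-V/def2-TZVP//B3LYP-D3(BJ)/def2-SVP in the gas phase, the energies are given in electronic energy and a barrier is counted from the reactant at its lowest located minimum, unless something else is named. Reaching the saddle point costs a 19.6 kcal/mol barrier above the reactant at its lowest located minimum, in electronic energy at ωB97M-V/def2-TZVP//B3LYP-D3(BJ)/def2-SVP in the gas phase. The vibrations enter next, and the calculation arrives at a 17.1 kcal/mol barrier above the reactant at its lowest located minimum, in electronic energy with zero-point energy at ωB97M-V/def2-TZVP//B3LYP-D3(BJ)/def2-SVP in the gas phase. The thermal terms then bring a 17.0 kcal/mol barrier above the reactant at its lowest located minimum, in enthalpy at ωB97M-V/def2-TZVP//B3LYP-D3(BJ)/def2-SVP in the gas phase. The next entry on this ladder is a 16.9 kcal/mol barrier above the reactant at its lowest located minimum, in free energy (harmonic, 1 atm) at ωB97M-V/def2-TZVP//B3LYP-D3(BJ)/def2-SVP in the gas phase. A separate treatment of the soft vibrations leaves a 17.0 kcal/mol barrier above the reactant at its lowest located minimum, in free energy (low modes after Grimme, 1 atm) at ωB97M-V/def2-TZVP//B3LYP-D3(BJ)/def2-SVP in the gas phase. The standard state of a dissolved species is the reference concentration to which its free energy is referred. On that reference the step shows a 16.9 kcal/mol barrier above the reactant at its lowest located minimum, in free energy (harmonic, 1 M) at ωB97M-V/def2-TZVP//B3LYP-D3(BJ)/def2-SVP in the gas phase, and also a 17.0 kcal/mol barrier above the reactant at its lowest located minimum, in free energy (low modes after Grimme, 1 M) at ωB97M-V/def2-TZVP//B3LYP-D3(BJ)/def2-SVP in the gas phase.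

The structures can stay fixed while the method changes. Level after level on the same structures (the saddle point and the minima on both sides, from B3LYP-D3(BJ)/def2-SVP), the barrier in electronic energy above the reactant at its lowest located minimum in the gas phase reads 16.0 kcal/mol at B3LYP-D3(BJ)/def2-SVP, 18.5 kcal/mol at B3LYP/6-31G(d), 19.7 kcal/mol at M06-2X/6-31G(d), 17.9 kcal/mol at ωB97X-D/6-311+G(d,p) and 19.6 kcal/mol at ωB97M-V/def2-TZVP. Each of these can be set against the level of the geometries. For the first comparison, going from B3LYP-D3(BJ)/def2-SVP to B3LYP/6-31G(d)//B3LYP-D3(BJ)/def2-SVP, in electronic energy in the gas phase, raises the barrier, counted from the reactant at its lowest located minimum, by 2.5 kcal/mol. In the second, going from B3LYP-D3(BJ)/def2-SVP to M06-2X/6-31G(d)//B3LYP-D3(BJ)/def2-SVP, in electronic energy in the gas phase, raises the barrier, counted from the reactant at its lowest located minimum, by 3.7 kcal/mol. In the third, going from B3LYP-D3(BJ)/def2-SVP to ωB97X-D/6-311+G(d,p)//B3LYP-D3(BJ)/def2-SVP, in electronic energy in the gas phase, raises the barrier, counted from the reactant at its lowest located minimum, by 1.9 kcal/mol.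

Continuum surroundings come last, with two models for each of two solvents. For the first solvent, at B3LYP-D3(BJ)/def2-SVP, in electronic energy, a conductor-like polarizable continuum model of acetonitrile in place of the gas phase raises the barrier, counted from the reactant at its lowest located minimum, by 4.2 kcal/mol, and at B3LYP-D3(BJ)/def2-SVP, in electronic energy, the SMD (solvation model based on density) continuum model of acetonitrile in place of the gas phase raises the barrier, counted from the reactant at its lowest located minimum, by 4.0 kcal/mol. For the second solvent, at B3LYP-D3(BJ)/def2-SVP, in electronic energy, a conductor-like polarizable continuum model of toluene in place of the gas phase raises the barrier, counted from the reactant at its lowest located minimum, by 2.3 kcal/mol, and at B3LYP-D3(BJ)/def2-SVP, in electronic energy, the SMD (solvation model based on density) continuum model of toluene in place of the gas phase raises the barrier, counted from the reactant at its lowest located minimum, by 1.8 kcal/mol.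

The path ends at the neutral product `[SiH3]SC(c1ccccc1)c1ccccc1`. The step has a reaction energy that comes to -45.9 kcal/mol between the minima at the two ends of the path, in electronic energy at ωB97M-V/def2-TZVP//B3LYP-D3(BJ)/def2-SVP in the gas phase. The same step has a reaction energy that comes to -44.5 kcal/mol between the minima at the two ends of the path, in electronic energy at B3LYP-D3(BJ)/def2-SVP in the gas phase.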